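`C[C:9](=[CH2:7])[O:3][CH2:2]/[CH:1]=[CH:5]/CC#N>>C[C:9]([CH2:7][C@@H:5](CC#N)[CH:1]=[CH2:2])=[O:3]`

`CC(=O)/[CH:5]=[CH:1]/[CH2:2][O:3][C:9](C)=[CH2:7]>>CC(=O)[C@H:5]([CH2:7][C:9](C)=[O:3])[CH:1]=[CH2:2]`

Taken from left to right as drawn, the one reaction is a Claisen-type [3,3]-sigmatropic rearrangement of an allyl vinyl or allyl aryl ether, sulfide or amine and so is the other.

Same in both reactions: one open-chain molecule on the left, one open-chain molecule on the right, and the same six labelled atoms, C7, C9, O3, C2, C1 and C5. The left-hand side is an ether. O3 links C9 to C2; C9 carries a methyl group and has a double bond to the methylene end C7, while C2 is a methylene carbon joined to C1, and C1 has a double bond to C5. The right-hand side is a ketone: C9 has its double bond to O3, C7 joins C9 to C5, and C1 and C2 make up a vinyl group on C5.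

For both members, C7-C5 forms and O3-C2 breaks. C9-O3 rises to a double bond, as does C2-C1; C7-C9 drops to a single bond, as does C1-C5.

One group differs. It stands on C5 on both sides, directly on an atom whose bonds change. In the cyanomethyl member, a methylene carbon is bonded to C5 and the cyano group stands on that carbon. In the acetyl member, a carbonyl carbon is bonded to C5, and the oxygen and a methyl group stand on that carbon.

A reaction energy is, for both members, the difference between the reactant and the product, each at its lowest located minimum, left-hand side subtracted from right-hand side; neither kind of energy has structures of its own: structures and harmonic frequencies are those of B3LYP-D3(BJ)/def2-SVP; lower means further towards the negative; at 1.0 kcal/mol or less apart, two reaction energies are too close to call; the level B3LYP-D3(BJ)/def2-SVP and the gas phase are common to the four reaction energies; free energy is meant at 298.15 K, with each molecule as an ideal gas at 1 atm.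

The cyanomethyl member has a reaction energy of -20.4 kcal/mol in electronic energy, the acetyl member one of -18.4 kcal/mol; the cyanomethyl member's reaction energy is the lower of the two, by 2.0 kcal/mol.

In free energy the cyanomethyl member shows a reaction energy of -20.7 kcal/mol, the acetyl member one of -19.2 kcal/mol, so that the cyanomethyl member lies 1.5 kcal/mol lower.

On paper, the acetyl member's reaction forwards and the cyanomethyl member's backwards add up to an exchange, whose energy is the acetyl member's reaction energy less the cyanomethyl member's.

The cyanomethyl member's reaction energy shifts by -0.3 kcal/mol between electronic energy and free energy; the acetyl member's shifts by -0.8 kcal/mol; that takes the difference from +2.0 kcal/mol to +1.5 kcal/mol: a change of 0.5 kcal/mol.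

For this class the count runs over 1,477 pairs, which draw on 1,515 reactions: a pair's difference changes by a median of 0.6 kcal/mol, against 0.7 kcal/mol for a reaction energy alone, both as sizes; in eight pairs out of ten the change is 1.2 kcal/mol or less; a lower member can be named in electronic energy in 1,083 pairs: in free energy the same member is lower in 939, the other in none, and the call is too close in 144; that count includes this pair.

On a further pair from this class, the difference in free energy can be put equal to the one in electronic energy, a rule that is off by 1.2 kcal/mol or less eight times out of ten; of the 1,083 ranked pairs the ranking survives in 939; the 0.6 kcal/mol of a difference compares with 0.7 kcal/mol for a reaction energy on its own: larger, though not double; whether the harmonic treatment is right in itself, these counts do not say.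

Held against that rule, this pair's difference changes by 0.5 kcal/mol, within the rule's 1.2 kcal/mol; the cyanomethyl member stays the lower member, in electronic energy and in free energy.

How often such an estimate holds was counted on some computed cases of the class; for further cases it may hold less often.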